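Start with what hangs on the reacting atoms in `CC(=O)[C:7]#[N+:4][O-:9].COC[C:1]#[N:5]>>COC[c:1]1[o:9][n:4][c:7](C(C)=O)[n:5]1`. The step drawn here, read from left to right, is a 1,3-dipolar cycloaddition of a nitrile oxide to a nitrile. On the left stand two small molecules, each with a carbon-nitrogen triple bond. In the nitrile oxide, the chain runs from a methyl group through a carbonyl carbon to C7, and the acetyl group therefore sits directly on C7. C7 is triply bonded to N4, which carries a formal positive charge, and N4 holds O9, which carries a formal negative charge. The chain of atoms C7, N4 and O9 has C7 and O9 as its two ends. In the nitrile, C1 is triply bonded to N5 and carries a methoxymethyl group: a methylene carbon on C1, then the ether oxygen, then a methyl group. N5 has no substituent. The acetyl group and the methoxymethyl group keep all their own bonds on both sides of the arrow. Two bonds form: C7-N5 joins the nitrile oxide carbon to the nitrile nitrogen, and O9-C1 joins the nitrile oxide oxygen to the nitrile carbon. C7-N4 drops to a double bond, and N5-C1 drops to a double bond. N4-O9 is drawn as a single bond on both sides. At the saddle point the reacting atoms C1, N5, C7, N4 and O9 form a ring of five atoms. New in the product is a five-membered ring of two carbons, two nitrogens and one oxygen, with no formal charge left; C7 bears the acetyl group and C1 the methoxymethyl group. The geometries come from B3LYP-D3(BJ)/def2-SVP; the barriers, electronic energies in the gas phase, count from the separated molecules. This step's barrier reads 13.7 kcal/mol at M06-2X/def2-TZVP and 10.7 kcal/mol at ωB97M-V/def2-TZVP, a move by -3.0 kcal/mol. In its class, 56 steps computed alike, the same change comes to -2.9 kcal/mol in the median and to between -3.3 kcal/mol and -2.1 kcal/mol in eight of ten: this step lies inside that span. For a next step of this class computed alike: add the class's median to the barrier at M06-2X/def2-TZVP and allow for 0.8 kcal/mol: in eight of ten or more of these steps the sum lay that near the barrier at ωB97M-V/def2-TZVP. For this step the sum is 10.8 kcal/mol and the barrier at ωB97M-V/def2-TZVP 10.7 kcal/mol: 0.1 kcal/mol apart, within the allowance; with nothing added the two barriers lie 3.0 kcal/mol apart; this step is itself among the 56 steps counted.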